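`[CH:2]#[N+:7][NH-:8].C1CC1[CH:9]=[CH2:3]`

Five atoms, C2, N7, N8, C3 and C9, make up the ring at the saddle point in which the bonds change, and the reaction as drawn is `[CH:2]#[N+:7][NH-:8].C1CC1[CH:9]=[CH2:3]>>C1CC1[C@@H:9]1[CH:2]=[N:7][NH:8][CH2:3]1`. The step drawn here, read from left to right, is a 1,3-dipolar cycloaddition of a nitrile imine to an alkene. The nitrile imine `[CH:2]#[N+:7][NH-:8]` brings three of these atoms as a chain, C2, N7, N8. C2 carries one hydrogen and is joined to N7 by a triple bond. N7 bears the formal positive charge and carries no hydrogen. N8, joined to N7 by a single bond, bears one hydrogen and the formal negative charge. Beyond these two hydrogens, the chain has no substituent at either end. The alkene `[CH2:3]=[CH:9]C1CC1` brings the other two atoms, C9 and C3, joined by a double bond. C3 is a methylene end with two hydrogens. C9 carries one hydrogen and a cyclopropyl group, a saturated ring of three carbons attached through one of them. Two bonds form: C2-C9 joins the carbon end of the nitrile imine to the substituted alkene carbon, and N8-C3 joins its nitrogen end to the methylene end. C2-N7 drops to a double bond. C9-C3 drops to a single bond. The cyclopropyl ring stands outside the list of changing bonds and is carried through as drawn. The product `[CH:2]1=[N:7][NH:8][CH2:3][C@@H:9]1C1CC1` is neutral and holds a new ring of five atoms, in which C2 bears one hydrogen and a double bond to N7, N8 bears its hydrogen and the new bond to C3, C3 is a ring methylene, and C9 is a stereocentre bearing one hydrogen and the cyclopropyl group. Counted from the separated molecules; in this class two molecules meet at the saddle point; all at B3LYP-D3(BJ)/def2-SVP, geometries and harmonic frequencies too, as ideal gases at 298.15 K and 1 atm each. A Gibbs free energy of activation adds to the electronic barrier the changes in zero-point energy, thermal enthalpy and, times minus the temperature, entropy. In electronic energy 6.8 kcal/mol, in free energy 19.4 kcal/mol: this reaction's correction comes to +12.6 kcal/mol. Two molecules become one unit at the saddle point, so free motion turns into vibration: the entropy term alone comes to +12.0 kcal/mol. In the 176 reactions counted for this class the median correction is +13.2 kcal/mol, four in five from +12.5 kcal/mol to +14.3 kcal/mol; here it lies inside that range. A margin of 1.1 kcal/mol around the electronic barrier plus 13.2 kcal/mol took in at least four in five of these reactions: keep it for a further reaction. For this reaction the sum is 20.0 kcal/mol, the computed barrier 19.4 kcal/mol: a gap of 0.6 kcal/mol, inside the margin.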